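Which bonds change in `Fc1ccccc1-c1cccc[n:7]1.[CH2:6]1[O:4][O:1]1>>Fc1ccccc1-c1cccc[n+:7]1[O-:4].[CH2:6]=[O:1]`, and how high is the barrier of this step? As drawn, from left to right, this step is an oxidation of a pyridine at nitrogen to its N-oxide by a dioxirane.

N7-O4 has to be made, and O4-O1 and O4-C6 have to be broken. O4 and O1 are the two oxygens of `[CH2:6]1[O:4][O:1]1`, a three-membered ring of C6, O4 and O1 in which each oxygen is bonded to the other and to C6, and C6 bears two hydrogens. The other molecule, `Fc1ccccc1-c1cccc[n:7]1`, holds two six-membered rings joined by one carbon-carbon bond. N7 is the ring nitrogen of the pyridine ring; it bears no hydrogen and no formal charge, and its two neighbours are ring carbons. One of those neighbours bears a hydrogen, and the other carries the bond to the benzene ring. On that benzene ring a fluorine stands on the carbon next to the one that carries the bond between the rings.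

What is new in `[O-:4][n+:7]1ccccc1-c1ccccc1F` is N7-O4: N7 now bears O4 and a formal positive charge, and O4, bonded to N7 alone, bears a formal negative charge. The three-membered ring is gone. O1 and C6 make up `[CH2:6]=[O:1]`, formaldehyde, where O1-C6 rises to a double bond.

Geometries from B3LYP-D3(BJ)/def2-SVP; on them electronic energies in the gas phase, barriers from the separated molecules. From M06-2X/def2-TZVP to ωB97M-V/def2-TZVP this step's barrier goes from 23.1 kcal/mol to 19.5 kcal/mol: by -3.6 kcal/mol. The moves of 33 steps computed alike in its class have the median -3.4 kcal/mol; eight of ten of those steps lie between -3.6 kcal/mol and -3.2 kcal/mol: this step lies at the lower edge of that span. Take what M06-2X/def2-TZVP gives for the barrier of a next step computed alike, add the class's median, and the result estimates the ωB97M-V/def2-TZVP barrier within an allowance of 0.2 kcal/mol: among the steps counted the allowance covered eight of ten or more. This step's own barriers, 23.1 kcal/mol at M06-2X/def2-TZVP and 19.5 kcal/mol at ωB97M-V/def2-TZVP, differ by 3.6 kcal/mol; the sum comes to 19.7 kcal/mol with the median, 0.2 kcal/mol away: within the allowance. This step does not belong to the 33 steps counted.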